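On seeing `C/[CH:4]=[CH:7]/[CH:8]=[CH2:9].Clc1ccccc1[CH:6]=[O:5]>>C[C@@H:4]1[CH:7]=[CH:8][CH2:9][O:5][C@@H:6]1c1ccccc1Cl` the forecaster thought that the aldehyde carbon C6 should be the electrophilic site of the pair. As drawn, from left to right, this step is a hetero-Diels-Alder reaction of a diene with a heterodienophile. Partner A is `[CH2:9]=[CH:8]/[CH:7]=[CH:4]/C`, which bears C4, C7, C8 and C9, and partner B is `[O:5]=[CH:6]c1ccccc1Cl`, which bears O5 and C6.

In the drawing the methyl group stands on C4, C9 is a methylene end, and the ortho-chlorophenyl group stands on C6. Two bonds form, C4-C6 and C9-O5, and a six-membered ring closes through the oxygen. C6-O5 drops to a single bond, C7-C8 rises to a double bond, and C4-C7 and C8-C9 drop to single bonds.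

The forecaster reasoned that the ortho chloro substituent should draw density from the ring and hence from the carbonyl. It thought, probably mistakenly, that the methyl group should push electron density toward C4 and make that carbon the most nucleophilic of the diene (a terminal methyl usually makes the far end, here C9, the most nucleophilic). From this the forecaster expected a short C4-C6 contact at the transition state. It reasoned that oxygen should be the less willing partner and, on the same probably mistaken premise about the methyl group, that C9 should be the less activated terminus. The forecaster expected C9-O5 to stay long at the transition state. The forecaster judged that the transition state should be central, neither clearly early nor clearly late. On the energy, the forecaster argued that a carbonyl group should be a poor dienophile without a Lewis acid. It reasoned that bringing two molecules together should add an entropic penalty to the electronic barrier.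

The transition state examined here is the endo one, with the reacting atoms in a ring of six atoms. How far apart do the reacting atoms stand at this saddle point? The optimised structure has C4-C6 measuring 2.17 Å at the transition state. The forecast of 2.02 Å for C4-C6 is 0.15 Å shorter than the calculated value and counts as a hit. The carbon-carbon bond ends up as C4-C6 measuring 1.57 Å at the product end of the path.

The oxygen end of the ring comes next, where the saddle point has C9-O5 measuring 1.90 Å at the transition state. The forecast of 2.55 Å for C9-O5 is 0.65 Å longer than the calculated value. This bond ends up as C9-O5 measuring 1.42 Å at the product end of the path.

How far have the bonds come at that point? Bond orders are Wiberg bond orders in the IAO basis and charges are IAO charges, at B3LYP-D3(BJ)/def2-SVP. The forming bonds show C4-C6 with a bond order of 0.40 at the transition state and C9-O5 with a bond order of 0.45. In terms of progress, C4-C6 has covered 42% of the way to its product bond order, and C9-O5 has covered 46% of the way to its product bond order. On average the two forming bonds stand at 44% of their change in bond order. The blind forecast that the transition state would be central holds: the transition state is central. The bonds of the starting molecules show C6-O5 with a bond order of 1.39 at the transition state, C4-C7 with a bond order of 1.40 and C8-C9 with a bond order of 1.40, beside C7-C8 with a bond order of 1.45. Charge also passes between the molecules: partner A has given up 0.22 e of charge at the transition state, and partner B has taken up 0.22 e of charge at the transition state.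

What remains is the energy of the step. Unless something else is named, barriers are counted from the separated molecules and given in free energy (low modes after Grimme, 1 atm), in the gas phase, at ωB97M-V/def2-TZVP//B3LYP-D3(BJ)/def2-SVP. Among the frontier orbitals, the gap from the HOMO of partner A to the LUMO of partner B at B3LYP-D3(BJ)/def2-SVP, 4.0 eV, is smaller than the gap from the HOMO of partner B to the LUMO of partner A at B3LYP-D3(BJ)/def2-SVP, 6.4 eV. The overall step comes with a reaction energy of -5.3 kcal/mol between the separate, relaxed molecules of the two sides, in free energy (low modes after Grimme, 1 atm) at ωB97M-V/def2-TZVP//B3LYP-D3(BJ)/def2-SVP in the gas phase. How high is the climb to the transition state? The calculation arrives at a barrier that comes to 41.6 kcal/mol above the separated molecules, in free energy (low modes after Grimme, 1 atm) at ωB97M-V/def2-TZVP//B3LYP-D3(BJ)/def2-SVP in the gas phase. The blind forecast of 35.0 kcal/mol for the barrier in free energy (low modes after Grimme, 1 atm) above the separated molecules at ωB97M-V/def2-TZVP//B3LYP-D3(BJ)/def2-SVP in the gas phase lies 6.6 kcal/mol under the calculated value.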